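`C[C@@H:2]1[CH:6]=[C:7](C(F)(F)F)[CH2:4][O:5][C:8]1=O>>C/[CH:2]=[CH:6]/[C:7](C(F)(F)F)=[CH2:4].O=[C:8]=[O:5]`

`C[C@H:2]1[CH:6]=[C:7](F)[CH2:4][O:5][C:8]1=O>>C/[CH:2]=[CH:6]/[C:7](F)=[CH2:4].O=[C:8]=[O:5]`

Taken from left to right as drawn, the one reaction is a retro-hetero-Diels-Alder loss of carbon dioxide from a 3,6-dihydro-2-pyranone to a diene and so is the other.

One group separates the two reactions: where the trifluoromethyl member has a trifluoromethyl group on C7, the fluoro member has a fluorine atom. On the left-hand side of each stands a single molecule, a six-membered ring made up of C2, C6, C7, C4, O5 and C8, with a double bond between C6 and C7 and a carbonyl oxygen on C8. On the right-hand side of each stand two molecules: an open-chain diene over C2, C6, C7 and C4, and carbon dioxide, which holds C8 and O5. The same bonds change in both members. C2-C8 breaks and C4-O5 breaks, which opens the ring. C2-C6 rises to a double bond, and so does C7-C4. O5-C8 rises to a double bond as well. C6-C7 drops to a single bond. The changed group sits on C7 on both sides, so it stands on an atom whose bonds change: C6-C7 and C7-C4 both meet there. On the left-hand side C7 is next to C4, which holds the bond to O5. On the right-hand side C7 is an inner carbon of the diene, with C4 as the methylene end beside it.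

A reaction energy is, for both members, the difference between the separate, relaxed molecules of the two sides, left-hand side subtracted from right-hand side; reaction energies are ranked with their signs, the more negative being the lower, and not ranked at 1.0 kcal/mol or less apart; the reaction energies compared are electronic ones, from the single level B3LYP-D3(BJ)/def2-SVP; in the solvent model no structure is relaxed again: reactants and products stand as optimised in the gas phase.

In the gas phase the reaction energy of the trifluoromethyl member is 0.5 kcal/mol and that of the fluoro member -3.9 kcal/mol; the two differ by 4.4 kcal/mol, with the fluoro member the lower.

The trifluoromethyl member's reaction energy in a conductor-like polarizable continuum model of acetonitrile amounts to 3.7 kcal/mol, the fluoro member's to -1.2 kcal/mol: the fluoro member is lower in reaction energy by 4.9 kcal/mol.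

The difference, the fluoro member's reaction energy less the trifluoromethyl member's, is what a formal exchange would cost or give: the fluoro member's reaction forwards together with the trifluoromethyl member's backwards.

From the gas phase to the conductor-like model of acetonitrile, +3.2 kcal/mol is the shift of the trifluoromethyl member's reaction energy and +2.7 kcal/mol that of the fluoro member's; the difference reads -4.4 kcal/mol in the gas phase and -4.9 kcal/mol in the conductor-like model of acetonitrile and so changes by 0.5 kcal/mol.

From 247 reactions of this class 300 pairs were formed and counted: a pair's difference changes by a median of 0.5 kcal/mol, against 3.2 kcal/mol for a reaction energy alone, both as sizes; in eight pairs out of ten the change is 1.0 kcal/mol or less; for the 215 pairs that can be ranked in the gas phase, the ranking in the conductor-like model of acetonitrile is the same in 198, reversed in 1 and too close to call in 16; that count includes this pair.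

Given a further pair from this class, take the difference in the conductor-like model of acetonitrile to be its value in the gas phase: within 1.0 kcal/mol of that value eight times out of ten; in 198 of the 215 ranked pairs the lower member stays the same; the 0.5 kcal/mol of a difference compares with 3.2 kcal/mol for a reaction energy on its own: at least double; what is measured is the change of medium, not the error of the continuum model.

Held against that rule, this pair's difference changes by 0.5 kcal/mol, within the rule's 1.0 kcal/mol; and the fluoro member keeps the lower reaction energy from the gas phase to the conductor-like model of acetonitrile.

How often such an estimate holds was counted on some computed cases of the class; for further cases it may hold less often.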